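Start with the bonds to be made in `C/[N+:5]([CH2-:10])=[CH:2]/[C:8](C)=[O:9].N#CC[CH:7]=[CH2:4]>>C[N:5]1[CH2:10][C@@H:7](CC#N)[CH2:4][C@@H:2]1[C:8](C)=[O:9]`: C2-C4 forms, C10-C7 forms, and C4-C7 and C2-N5 each drop to a single bond.

As drawn, from left to right, this step is a 1,3-dipolar cycloaddition of an azomethine ylide to an alkene.

A synthetic chemist can read everything that matters here straight off the drawing, one molecule at a time. The ylide is a short open chain built around the three atoms C10, N5 and C2. N5 sits in the middle, carries the positive charge and bears a methyl group. C10 is a plain methylene end with two hydrogens, and it carries the negative charge. C2 is tied to N5 by a double bond and bears one hydrogen and an acetyl group. The carbonyl carbon of that acetyl group is C8, which holds the oxygen O9 and a methyl group. Of the two carbon ends of the ylide, then, C2 is the one with a substituent on it, and that substituent is attached directly.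

The alkene is a small terminal one. C4 is its methylene end, with two hydrogens. C7 bears one hydrogen and a cyanomethyl group, so the cyano group stands one carbon away from C7 and is attached through a methylene link.

Now pair up the ends. The plain end C10 goes to C7, the alkene carbon with the substituent. C2, the ylide carbon with the acetyl group, goes to C4, the alkene carbon with only hydrogens. As drawn, the two molecules simply join up, and no bond breaks.

The product is a saturated five-membered ring with one nitrogen in it. Going round from N5, the ring runs through C10, C7, C4 and C2 and back to N5. N5 keeps its methyl group and now has no formal charge. C10 and C4 are ring methylenes. C2 keeps its hydrogen and the acetyl group, and C7 keeps its hydrogen and the cyanomethyl group, with C4 standing between those two carbons. Both C2 and C7 are drawn as stereocentres with a defined configuration.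

The transition state that connects these structures is endo, with the carbonyl of the acetyl group s-cis to the reacting C2-N5 double bond.

How far a bond has come means the share that it has made of its change in Wiberg bond order between the path's two ends; energies are electronic, at B3LYP-D3(BJ)/def2-SVP, in the gas phase, counted from the complex of the two partners.

The step has a barrier of 12.5 kcal/mol and a reaction energy of -37.9 kcal/mol.

At the saddle point C2-C4 measures 2.43 Å (bond order 0.28) and C10-C7 measures 2.24 Å (bond order 0.36).

33%: so far, on the mean, the two forming bonds have come at the saddle point; over 258 steps of the class, computed alike, the median is 27%, and the middle eight tenths run from 20% to 30%: this step lies over the upper end of that span.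

These steps split at their median reaction energy, -43.0 kcal/mol: the more downhill half has its saddle points at a median of 26%, the other half at 27%: within a point of each other: in this class the two halves do not part; this step is of the less downhill half.

Three classes computed alike, in the order of their median reaction energies, each with that median and with the median of how far the bonds have come at its saddle points: this step's own class, 258 steps: -43.0 kcal/mol, 27%; 54 steps of the kind a ring closure of an alpha-diazoimine to a 1,2,3-triazole: -22.4 kcal/mol, 20%; 632 steps of the kind an electrocyclic ring opening of a cyclobutenone to a vinylketene: -1.5 kcal/mol, 59%.

On a next step of this step's class allow for 7 points to either side of the class's median: eight of ten or more of its steps lie within that. On the same geometries the more reliable ωB97M-V/def2-TZVP gives this step a reaction energy of -46.1 kcal/mol. At ωB97M-V/def2-TZVP the median reaction energy for this step's class would be about -52 kcal/mol in place of -43.0 kcal/mol.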